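On seeing the two structures, the forecaster thought of a dipole meeting an alkene, with both new bonds expected to form in a single transition state. To fix the names: partner A is `C[N:4]=[N+:6]=[N-:1]`, which bears N1, N4 and N6, and partner B is `[CH2:7]=[C:3](CC)C(=O)OC`, which bears C3 and C7. As drawn, N4 carries a methyl group, C3 carries an ethyl group and an ester group, and C7 is a methylene end. The new bonds are N4-C3 and N1-C7, and the product `CC[C@@]1(C(=O)OC)CN=NN1C` holds a ring of five atoms.

The forecaster reasoned that the ester group would pull electron density out of the double bond. It reasoned that C7 should be the carbon most open to approach, so that N1 would reach for it readily. The forecaster argued that the other end, where a substituted nitrogen meets a substituted carbon, would be the harder bond to make, and it expected that bond to stay the longer of the two at the saddle point. On the height of the climb, the forecaster thought that such additions to alkenes bearing an ester would need a middling barrier, and that the ethyl group should push it up somewhat. The forecaster pictured bond formation about midway at the saddle point, and it concluded that the transition state would be central.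

What has to be known before any of this can be weighed? To begin with, how the path is built: the path runs in one stage, and the reacting atoms form a ring of five atoms at the saddle point, with the ester carbonyl group s-trans to the reacting C3-C7 double bond. The optimised saddle point carries a single imaginary frequency of 385i cm-1.

How long are the two forming bonds there? The calculation finds N4-C3 measuring 2.18 Å at the transition state. On that distance, the forecast of 2.35 Å for N4-C3 is 0.17 Å longer than the calculated value. The other contact appears as N1-C7 measuring 2.05 Å. The forecast of 2.15 Å for N1-C7 is 0.10 Å longer than the calculated value and counts as a hit. For scale, the finished ring has N4-C3 measuring 1.48 Å at the product end of the path and N1-C7 measuring 1.48 Å.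

A length alone does not say how much bonding is present, and a definition is needed here: by bond order is meant the Wiberg bond order in the IAO basis, by charge the IAO charge, at B3LYP-D3(BJ)/def2-SVP. By that measure N4-C3 has covered 31% of the way to its product bond order at the transition state, and N1-C7 has covered 42% of the way to its product bond order. Over both bonds, the two forming bonds have made 36% of their change in bond order on average. Concerning where the saddle point lies along the path, the blind forecast that the transition state would be central does not hold: the saddle point is early.

How high is the climb? A convention must stand before any energy: the level is M06-2X/def2-TZVP//B3LYP-D3(BJ)/def2-SVP in the gas phase and the energies are given in electronic energy, unless something else is named; a barrier is counted from the complex of the two partners. What does it cost to bring each molecule into its shape at the saddle point? In the calculation, the 22.7 kcal/mol of electronic energy to distort partner A, the 7.4 kcal/mol of electronic energy to distort partner B and the electronic interaction energy of -19.6 kcal/mol between them add up to the barrier of 10.5 kcal/mol in electronic energy above the separated molecules at B3LYP-D3(BJ)/def2-SVP in the gas phase. From the other starting point, the saddle point comes with a barrier of 23.2 kcal/mol in electronic energy above the complex of the two partners at M06-2X/def2-TZVP//B3LYP-D3(BJ)/def2-SVP in the gas phase. As to this height, the blind forecast of 24.0 kcal/mol for the barrier in electronic energy above the complex of the two partners at M06-2X/def2-TZVP//B3LYP-D3(BJ)/def2-SVP in the gas phase lies 0.8 kcal/mol over the calculated value and counts as a hit.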